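`CC(C)[C:7]([C:10](C)=[O:1])=[C:5]=[O:9].CO[C:8]#[CH:6]>>CO[c:8]1[c:5](=[O:9])[c:7](C(C)C)[c:10](C)[o:1][cH:6]1`

`C[C:10](=[O:1])[C:7](c1cccnc1)=[C:5]=[O:9].CO[C:8]#[CH:6]>>CO[c:8]1[c:5](=[O:9])[c:7](-c2cccnc2)[c:10](C)[o:1][cH:6]1`

Each of the two reactions drawn here, read from left to right, is a [4+2] cycloaddition of an alpha-oxoketene with an alkyne to a 4H-pyran-4-one.

In the isopropyl member and the 3-pyridyl member alike, one partner is the same small molecule: a terminal alkyne with a methoxy group on C8 and a hydrogen on C6. The other partner is an alpha-oxoketene in each case. Its ketene unit runs O9, C5, C7, with C5 double-bonded to both O9 and C7. C7 also carries an acetyl group, whose carbonyl carbon is C10 and whose oxygen is O1. Two bonds form in both reactions: O1-C6 and C5-C8. As drawn, none breaks. The drawn bonds shift around the new ring: O1-C10 drops to a single bond, C7-C5 drops to a single bond, C10-C7 rises to a double bond, and C6-C8 drops from a triple to a double bond. The one group that is changed is the substituent on C7: an isopropyl group in the isopropyl member, a 3-pyridyl group in the 3-pyridyl member. C7 is part of neither new bond, but it is directly bonded to C5, one end of C5-C8. Each product holds a six-membered ring with one oxygen in it. On that ring, C5 carries O9 as a ketone oxygen, C8 keeps the methoxy group, C6 keeps its hydrogen, C10 keeps its methyl group, and C7 keeps the changed group.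

A gap is called only where it is larger than 1.0 kcal/mol; all barriers here are electronic energies in the gas phase; no structure is optimised anew for either level: the geometries are those of B3LYP-D3(BJ)/def2-SVP; a barrier means, for both members, the height above the separated molecules.

For the isopropyl member the barrier at B3LYP/def2-SVP is 27.3 kcal/mol, for the 3-pyridyl member it is 25.6 kcal/mol: the two lie 1.7 kcal/mol apart, and the 3-pyridyl member has the lower barrier.

At B3LYP-D3(BJ)/def2-SVP the barrier is 21.0 kcal/mol for the isopropyl member and 19.1 kcal/mol for the 3-pyridyl member; the gap is 1.9 kcal/mol, and the lower barrier is the 3-pyridyl member's.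

The isopropyl member's barrier moves by -6.3 kcal/mol from B3LYP/def2-SVP to B3LYP-D3(BJ)/def2-SVP, the 3-pyridyl member's by -6.5 kcal/mol; with its sign, as the 3-pyridyl member's barrier less the isopropyl member's, the gap reads -1.7 kcal/mol and then -1.9 kcal/mol: a move of 0.2 kcal/mol.

Across 299 counted pairs of 216 reactions in this class, by size, the median move is 5.7 kcal/mol for a barrier and 0.3 kcal/mol for a gap, and eight gaps of ten move by 0.6 kcal/mol or less; of the 177 pairs whose gap is called at B3LYP/def2-SVP, the order at B3LYP-D3(BJ)/def2-SVP is the same in 172, the reverse in none and too close to call in 5; the count takes in this pair too.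

When a further pair of the class is taken up, take the gap at B3LYP/def2-SVP as the estimate of the gap at B3LYP-D3(BJ)/def2-SVP, usually to within 0.6 kcal/mol; against a gap's 0.3 kcal/mol, a barrier's own median move is 5.7 kcal/mol: twice as much or more; the 0.6 kcal/mol comes from the spread of the gaps' moves and says nothing of the error of either level.

With 0.2 kcal/mol, the move of this pair's gap lies within the allowance of 0.6 kcal/mol; the 3-pyridyl member has the lower barrier at B3LYP/def2-SVP and at B3LYP-D3(BJ)/def2-SVP alike: the order holds.

How often such an estimate holds was counted on some computed cases of the class; for further cases it may hold less often.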